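Read the reaction as drawn: `O=[N+]([O-])c1ccc([C:1]#[N+:7][O-:3])cc1.CC/[CH:2]=[CH:4]/C=O>>CC[C@@H:2]1[O:3][N:7]=[C:1](c2ccc([N+](=O)[O-])cc2)[C@H:4]1C=O`. On the left stands a nitrile oxide. Its carbon C1 carries a benzene ring with a nitro group in the para position, and C1 is triple-bonded to N7. N7 bears a formal positive charge and is bonded to O3, which bears a formal negative charge. Its partner is an aldehyde with a carbon-carbon double bond between C2 and C4. C4 carries the formyl group, C2 the ethyl group, and each keeps one hydrogen.

Which atoms have to meet? The product has a five-membered ring as drawn, closed by the atoms C2, O3, N7, C1 and C4. Set against the reactants, C1-C4 forms and O3-C2 forms. The ends of the chain C1, N7, O3 thus reach the two carbons of the double bond: formyl-bearing C4 ends up bonded to C1, which still carries the aryl ring, and ethyl-bearing C2 ends up bonded to O3.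

What becomes of the old bonds? C4-C2 drops to a single bond. C1-N7 is drawn triple on the left and double on the right. N7 and O3 carry formal charges on the left and none on the right, and C2 and C4 are stereocentres in the product as drawn.

What stands between the two sides? This reaction step passes one saddle point. There the reacting atoms C1, N7, O3, C2 and C4 form a ring of five atoms, and the formyl C=O is s-trans to the reacting C4-C2 double bond. The ethyl, formyl and aryl groups are attached to this ring, and none of their bonds is among those that change.

How high is the barrier to that saddle point?

Energies are electronic, at B3LYP-D3(BJ)/def2-SVP; the barrier is counted from the complex of the two partners; each number in a solvent rests on single points at the gas-phase geometries and is set against the gas phase; 0.5 kcal/mol or less counts as about the same. The calculation gives a barrier of 14.9 kcal/mol in the gas phase.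

In kcal/mol, acetonitrile moves the barrier up 0.2 in the conductor-like model and up 0.2 in SMD, toluene up 0.1 and up 0.5: none by more than 0.5, so all four count as about the same as in the gas phase.

Charges are IAO charges. The labelled atoms are C1, N7 and O3 of the nitrile oxide and C2 and C4 of the aldehyde; at them C1-C4 and O3-C2 form, C4-C2 drops to a single bond and C1-N7 goes from triple to double. Signs aside, the labelled atoms bear 0.11 e less charge at the transition state than at the reactant end of the path. Take the 7,221 steps computed alike whose labelled atoms bear over 0.10 e less charge, signs aside, at the transition state: in every 100 of them acetonitrile in the conductor-like model lowers the barrier in 31, leaves it about the same in 37 and raises it in 32; this step is among the 37 with about the same barrier; in SMD acetonitrile leaves this step's barrier about the same.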